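`Cl[C:3]1=[CH:2][CH:4]=[CH:5]C1.O=C[C:6](Cl)=[CH2:7]`

What would you think on seeing these two molecules side by side? The forecaster thought of a ring closure in which the chlorinated five-membered ring would hand electron density to the chlorinated enal. It reasoned that the aldehyde group and the chlorine on C6 should pull density out of the double bond of the enal.

Before we go on, fix the names: partner A is `Cl[C:3]1=[CH:2][CH:4]=[CH:5]C1`, which bears C2, C3, C4 and C5, and partner B is `[CH2:7]=[C:6](Cl)C=O`, which bears C6 and C7. You can read the bookkeeping off the drawn structures. C3-C6 forms and C5-C7 forms. C2-C4 rises to a double bond, while C2-C3, C4-C5 and C6-C7 drop to single bonds. The reacting atoms make a ring of six atoms at the saddle point, and the path treated is the exo one, with the aldehyde group s-cis to the C6-C7 double bond.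

Which of the two contacts did the forecaster want short? The forecaster reasoned that C7 should be the most electrophilic site of the enal, and that C5 would meet it as the unsubstituted end of the four-carbon unit. It expected that pair to be close at the saddle point. For the other pair the forecaster argued that C3 with its chlorine and C6 with its chlorine and aldehyde group would make a poorer orbital match and would repel each other through the two chlorines. That distance was expected to stay long.

How high, then, and where on the path? The forecaster thought that the exo arrangement would give the aldehyde group no chance to stabilise the closing ring. It also expected repulsion between the chlorine on C6 and the chlorine on C3. From this the forecaster concluded that the barrier should lie above that of an unsubstituted pairing of the same kind. The saddle point was expected to come early on the path.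

Now to the optimised saddle point, and you begin with geometry. For the substituted pair the calculation finds a C3-C6 distance of 2.79 Å at the transition state. On that distance, the forecast of 2.50 Å for C3-C6 is 0.29 Å shorter than the calculated value. What about the unsubstituted ends? There the structure has a C5-C7 distance of 1.98 Å. The forecast of 2.12 Å for C5-C7 is 0.14 Å longer than the calculated value and counts as a hit. The saddle point carries a single imaginary frequency of 466i cm-1, and of the stretching of the two forming bonds in the imaginary mode, C5-C7 makes up 93%.

Distances are one measure, and you also want to know how much bonding there is. A word on definitions: the bond orders are of Wiberg's kind, in the IAO basis and the charges are IAO charges, at B3LYP-D3(BJ)/def2-SVP. By that measure C3-C6 has covered 14% of the way to its product bond order at the transition state, while C5-C7 has covered 51% of the way to its product bond order. Across the pair, on average the two forming bonds stand at 33% of their change in bond order. As for the place of the saddle point on the path, the blind forecast that the transition state would be early holds: this is an early transition state.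

You may also ask which way the charge moves between the two molecules. The analysis says that partner A has given up 0.19 e of charge at the transition state. The frontier orbitals can be set beside this: the gap from the HOMO of partner A to the LUMO of partner B at B3LYP-D3(BJ)/def2-SVP, 3.6 eV, is smaller than the gap from the HOMO of partner B to the LUMO of partner A at B3LYP-D3(BJ)/def2-SVP, 6.7 eV.

That leaves the height of the barrier. A convention comes before any energy: unless something else is named, an energy here is a free energy (harmonic, 1 M) at ωB97M-V/def2-TZVP on geometries from B3LYP-D3(BJ)/def2-SVP in the gas phase, and a barrier is counted from the separated molecules. What does it cost to bend the two molecules into their shapes at the saddle point? In the calculation, the electronic distortion energy of partner A at B3LYP-D3(BJ)/def2-SVP in the gas phase, 11.9 kcal/mol, is larger than that of partner B, 10.0 kcal/mol. Against that cost stands an electronic interaction energy of -18.8 kcal/mol between the two distorted partners at the transition state at B3LYP-D3(BJ)/def2-SVP in the gas phase. Does a surrounding medium change the climb? For the polar case, going from the gas phase to the SMD (solvation model based on density) continuum model of acetonitrile at B3LYP-D3(BJ)/def2-SVP, in electronic energy, moves the barrier, counted from the separated molecules, by 0.5 kcal/mol, which counts as about the same. Finally the free energy itself, where the computed result is a 24.5 kcal/mol barrier in free energy (harmonic, 1 M) above the separated molecules at ωB97M-V/def2-TZVP//B3LYP-D3(BJ)/def2-SVP in the gas phase. Set against this number, the blind forecast of 27.0 kcal/mol for the barrier in free energy (harmonic, 1 M) above the separated molecules at ωB97M-V/def2-TZVP//B3LYP-D3(BJ)/def2-SVP in the gas phase lies 2.5 kcal/mol over the calculated value.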